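What sits on the reacting atoms? In `Br[c:8]1[cH:5][cH:3]o[cH:6]1` the ring oxygen is flanked by C3 and C6, each bearing one hydrogen. C8, next to C6, carries the bromine, and C5, next to C3, carries only hydrogen. In `NC(=O)[CH:7]=[CH2:9]` the amide group stands on C7, and C9 is a plain methylene end.

Which bonds must change? C3-C9 forms and C6-C7 forms, giving `NC(=O)[C@H:7]1[C@@H:6]2O[C@@H:3]([CH:5]=[C:8]2Br)[CH2:9]1`, in which the oxygen bridges C3 and C6. In the drawn structures C3-C5 drops to a single bond, C8-C6 drops to a single bond, C9-C7 drops to a single bond, and C5-C8 rises to a double bond. The reacting atoms make a ring of six at the transition state, which is endo, with the amide carbonyl s-cis to the C9-C7 double bond.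

How high would one put the climb from the structures alone? The forecaster reasoned that the amide carbonyl pulls electron density from the alkene only weakly. It reasoned that the bromine takes a little donor character from the furan and should get in the way of C7 as it approaches C6. For a step between two separate molecules it therefore expected a barrier that is not small.

What of the energy released? The forecaster argued that the furan gives up its cyclic stabilisation on the way to a tight bicycle. It still expected the two new single bonds to leave the bare energy clearly negative.

An energy now needs its convention: unless something else is named, an energy here is an electronic energy at ωB97M-V/def2-TZVP on geometries from B3LYP-D3(BJ)/def2-SVP in the gas phase, and a barrier is counted from the separated molecules. The saddle point then comes out with a barrier of 17.6 kcal/mol in electronic energy above the separated molecules at ωB97M-V/def2-TZVP//B3LYP-D3(BJ)/def2-SVP in the gas phase. On that height, the blind forecast of 22.0 kcal/mol for the barrier in electronic energy above the separated molecules at ωB97M-V/def2-TZVP//B3LYP-D3(BJ)/def2-SVP in the gas phase came out 4.4 kcal/mol too high.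

For the two sides of the reaction the computed value is a reaction energy of -16.9 kcal/mol in electronic energy between the separate, relaxed molecules of the two sides at ωB97M-V/def2-TZVP//B3LYP-D3(BJ)/def2-SVP in the gas phase. The blind forecast of -12.0 kcal/mol for the reaction energy in electronic energy between the separate, relaxed molecules of the two sides at ωB97M-V/def2-TZVP//B3LYP-D3(BJ)/def2-SVP in the gas phase came out 4.9 kcal/mol too high.

What does the same saddle point look like in other kinds of energy? With the vibrations' ground level included, going from electronic energy to electronic energy with zero-point energy at B3LYP-D3(BJ)/def2-SVP in the gas phase raises the barrier, counted from the separated molecules, by 1.4 kcal/mol. As for heat content, going from electronic energy to enthalpy at B3LYP-D3(BJ)/def2-SVP in the gas phase moves the barrier, counted from the separated molecules, by 0.7 kcal/mol, which counts as about the same. The next kind of energy yields a barrier of 32.3 kcal/mol in free energy (harmonic, 1 atm) above the separated molecules at ωB97M-V/def2-TZVP//B3LYP-D3(BJ)/def2-SVP in the gas phase.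

What does the treatment of low modes after Grimme do? It leaves all but the entropy harmonic and places each vibration's entropy between that of a harmonic oscillator and that of a free rotor, closer to the rotor the softer the vibration. Treated this way, the step has a barrier of 32.8 kcal/mol in free energy (low modes after Grimme, 1 atm) above the separated molecules at ωB97M-V/def2-TZVP//B3LYP-D3(BJ)/def2-SVP in the gas phase.

What remains is the standard state. With the soft modes still handled after Grimme, the calculation gives a barrier of 31.0 kcal/mol in free energy (low modes after Grimme, 1 M) above the separated molecules at ωB97M-V/def2-TZVP//B3LYP-D3(BJ)/def2-SVP in the gas phase. The purely harmonic count shows a barrier of 30.4 kcal/mol in free energy (harmonic, 1 M) above the separated molecules at ωB97M-V/def2-TZVP//B3LYP-D3(BJ)/def2-SVP in the gas phase.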